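Let us start with what is drawn on the board. The diene is `CC[C:1]1=[CH:5][CH:4]=[CH:9]C1`, a five-membered ring in which C1 carries an ethyl group, while C9, the other end of the diene, carries only a hydrogen. Both ends sit next to the ring's methylene group. The partner is `O=C[C:2](Br)=[CH2:6]`: C2 holds a bromine and the aldehyde group, and C6 is a plain methylene end.

Now we read off the product, `CC[C@:1]12C[C@H:9]([CH:4]=[CH:5]1)[CH2:6][C@:2]2(Br)C=O`. C1-C2 forms and C9-C6 forms, so two new bonds tie the molecules into a bicyclic frame. C5-C4 rises to a double bond. C1-C5 drops to a single bond, and so do C4-C9 and C2-C6. C1 and C2 both end up as carbons with four non-hydrogen neighbours, side by side.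

At the saddle point the reacting atoms form a ring of six atoms, the approach is endo, and the diene is s-cis. We have all structures optimised at B3LYP-D3(BJ)/def2-SVP, saddle point and minima alike; every other level is a single point on those structures.

That leaves our questions. How high is the barrier for this step? And by how much does the number differ when we keep the structures and go to another level?

Before any energy goes on the board, we fix the convention: what follows is electronic energy at B3LYP-D3(BJ)/def2-SVP in the gas phase wherever nothing else is named, with each barrier counted from the separated molecules.

We take the shifts before the barriers, with the compact basis set to begin with. Set against B3LYP-D3(BJ)/def2-SVP, M06-2X/6-31G(d)//B3LYP-D3(BJ)/def2-SVP raises the barrier, counted from the separated molecules, by 3.7 kcal/mol, both in electronic energy in the gas phase. Then we write down the triple-zeta level beside it. Set against B3LYP-D3(BJ)/def2-SVP, M06-2X/def2-TZVP//B3LYP-D3(BJ)/def2-SVP raises the barrier, counted from the separated molecules, by 7.1 kcal/mol, both in electronic energy in the gas phase.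

Now the barriers themselves, in the same order of levels: keeping the structures of the saddle point and of the minima on both sides as B3LYP-D3(BJ)/def2-SVP gave them, the barrier in electronic energy above the separated molecules in the gas phase is 1.1 kcal/mol at B3LYP-D3(BJ)/def2-SVP, 4.8 kcal/mol at M06-2X/6-31G(d) and 8.2 kcal/mol at M06-2X/def2-TZVP.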